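Methyl azide, `CN=[N+]=[N-]`, meets two alkenes that share a methyl group and a methylene end. In the formyl member the alkene is `C=C(C)C=O`, and in the acetamido member it is `C=C(C)NC(C)=O`. The reaction as drawn for the formyl member is `C[N:4]=[N+:7]=[N-:3].C[C:1](C=O)=[CH2:8]>>C[N:4]1[N:7]=[N:3][CH2:8][C@:1]1(C)C=O`. The methyl-bearing nitrogen N4 of the azide bonds to the substituted alkene carbon C1, and the terminal nitrogen N3 bonds to the methylene carbon C8. Two bonds form, N4-C1 and N3-C8, and the C1-C8 and N4-N7 double bonds each drop to a single bond.

The group that differs sits on C1 itself, an atom that takes on a new bond. In one member the carbon of a formyl group is attached to C1, and in the other the nitrogen of an acetamido group is attached there.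

What would this change do to the barrier? The forecaster reasoned that azide additions to alkenes were most accelerated by an acceptor. It reasoned that the azide's occupied orbital should interact well with a low-lying antibonding orbital of the alkene. The forecaster judged the formyl group to be a strong acceptor that would lower that orbital. It mistook N3 for the nucleophilic end, which in an azide is the substituted nitrogen N4, and so expected the orientation drawn here to suit an acceptor on C1, with N3 attacking C8. For the acetamido member the forecaster, by the same mistake, pictured a donor on C1 that would favour the opposite orientation, though such a donor in fact favours the one drawn. On that mistaken premise, it thought the path drawn would give poor orbital matching. The forecaster expected the lower barrier for the formyl member and named a gap typical of going from what it took for a mismatched donor to what it took for a matched acceptor.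

The level is ωB97M-V/def2-TZVP//B3LYP-D3(BJ)/def2-SVP in the gas phase, the energies are given in electronic energy and a barrier is counted from the complex of the two partners, unless something else is named. The blind forecast that the formyl member would have the lower barrier holds: the barrier in electronic energy above the complex of the two partners at ωB97M-V/def2-TZVP//B3LYP-D3(BJ)/def2-SVP in the gas phase for the formyl member, 22.3 kcal/mol, is lower than that for the acetamido member, 25.5 kcal/mol. On the size of the gap, the blind forecast of 5.0 kcal/mol for the gap by which the formyl member would lie below the other, both barriers taken in electronic energy above the complex of the two partners at ωB97M-V/def2-TZVP//B3LYP-D3(BJ)/def2-SVP in the gas phase, came out 1.8 kcal/mol too large, which counts as a hit. In the calculation, the barrier in electronic energy above the complex of the two partners at ωB97M-V/def2-TZVP//B3LYP-D3(BJ)/def2-SVP in the gas phase of the acetamido member lies 3.2 kcal/mol above that of the formyl member.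

What do the two transition states look like? In each of them the reacting atoms N4, N7, N3, C8 and C1 form a ring of five atoms. The varied group stands on C1, and the bond to ask about is N4-C1, beside its partner N3-C8. N3-C8 at the transition state of the formyl member, 2.04 Å, is shorter than N4-C1, 2.19 Å. N4-C1 at the transition state of the acetamido member, 2.21 Å, is longer than N3-C8, 2.07 Å.

How far have these bonds come? By bond order is meant the Wiberg bond order in the IAO basis, at B3LYP-D3(BJ)/def2-SVP. The two members are about the same in the N4-C1 distance, the N3-C8 distance, the share of its change in bond order that N4-C1 has made and the share of its change in bond order that N3-C8 has made, all at the transition state. As for the position on the path, the transition state is early in both members.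

Where does the step end, once the ring has closed? For the two ends of the path, the reaction energy in electronic energy between the minima at the two ends of the path at ωB97M-V/def2-TZVP//B3LYP-D3(BJ)/def2-SVP in the gas phase for the acetamido member, -25.1 kcal/mol, is lower than that for the formyl member, -23.6 kcal/mol.

How far do the barriers hang on the method? The calculation also holds a barrier for the formyl member of 18.2 kcal/mol in electronic energy above the complex of the two partners at B3LYP-D3(BJ)/def2-SVP in the gas phase. Beside it stands a barrier for the acetamido member of 21.8 kcal/mol in electronic energy above the complex of the two partners at B3LYP-D3(BJ)/def2-SVP in the gas phase.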